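`N[C:2](O)([CH:5]=O)[CH:1]=[C:7]=[CH2:4]`

Four groups share one carbon, C2, in the step `N[C:2](O)([CH:5]=O)[CH:1]=[C:7]=[CH2:4]>>N/[C:2](O)=[CH:1]\[C:7]([CH:5]=O)=[CH2:4]`: an amino group, a hydroxyl group, a formyl group and an allenyl chain. What is called its class here: steps of two public data sets, computed anew, whose bonds form, break and change in order between the same elements and in the same pattern as this one's. The reactant `[CH2:4]=[C:7]=[CH:1][C:2](N)(O)[CH:5]=O` is an open chain with no ring and no formal charge, and C2 is its only carbon with four single bonds. The formyl carbon C5 bears one hydrogen and a doubly bonded oxygen, and its single bond to C2 is its one link to the carbon chain. The allenyl chain begins at C1, which bears one hydrogen and is doubly bonded to C7. C7 bears no hydrogen and is doubly bonded in turn to the methylene end C4. Between C5 and C7 stand C2 and C1. The step is an isomerisation: reactant and product hold the same atoms, and no hydrogen changes its place. One bond forms and one breaks: C7-C5 forms and C2-C5 breaks, so the formyl group passes from C2 to the middle carbon of the allene. C2-C1 rises to a double bond, and C7-C1 drops to a single bond. C7-C4 is drawn as a double bond on both sides. At the saddle point, C2, C1, C7 and C5 make up a ring of four atoms, and C4 stands outside it. The product `[CH2:4]=[C:7]([CH:5]=O)/[CH:1]=[C:2](\N)O` is an open-chain diene: C2 now bears the amino and hydroxyl groups at one end of the new double bond, and C7 bears the formyl group beside its methylene end. Counted from the minimum at the reactant end of the path: electronic energies, gas phase, geometries from B3LYP-D3(BJ)/def2-SVP throughout. At B3LYP/def2-SVP this step's barrier is 53.1 kcal/mol, at B3LYP-D3(BJ)/def2-SVP 53.2 kcal/mol: a move by +0.1 kcal/mol. The 808 steps of its class computed alike show -0.4 kcal/mol in the median for that change, eight of ten between -1.4 kcal/mol and +0.4 kcal/mol: this step lies inside that span. A small median move, -0.4 kcal/mol: what counts on a next step of this class computed alike is the allowance, 1.0 kcal/mol around the barrier at B3LYP/def2-SVP with the median added: it held in eight of ten or more of these steps. For this step too the sum came within the allowance: 52.7 kcal/mol, 0.5 kcal/mol from its barrier at B3LYP-D3(BJ)/def2-SVP; taken as it is, the barrier at B3LYP/def2-SVP misses that at B3LYP-D3(BJ)/def2-SVP by 0.1 kcal/mol; this step is one of the 808 steps counted.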